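What stands on and around the reacting atoms? In `NC(=O)c1c[cH:10][cH:5][cH:2][c:9]1[O:6][CH2:4][CH:3]=[CH2:11]` the ether oxygen O6 sits on ring carbon C9 and carries an allyl chain, C4, C3 and the terminal methylene C11. One neighbour of C9 bears a primary carboxamide group; the other neighbour, C2, bears only a hydrogen.

Which bonds have to change to reach `NC(=O)C1=C[CH:10]=[CH:5][C@H:2]([CH2:11][CH:3]=[CH2:4])[C:9]1=[O:6]`? C2-C11 forms and O6-C4 breaks. C9-O6 rises to a double bond, and so does C4-C3, while C3-C11 drops to a single bond. The atoms O6, C9, C2, C11, C3 and C4 make up a six-membered ring at the transition state, in a chair shape.

How high would one place the barrier from the structures alone? The forecaster reasoned that the benzene ring gives up its cyclic conjugation on the way, and it reasoned that this should add a cost over an aliphatic allyl vinyl ether. It thought the carboxamide group would draw electron density from the ring and should push the barrier up slightly. For the reaction energy, the forecaster argued that the new carbonyl group, the new carbon-carbon single bond and the amide conjugated with the dienone would make up for the lost ring conjugation, so that the step should be slightly favourable.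

A convention is needed now: unless something else is named, an energy here is an electronic energy at ωB97M-V/def2-TZVP on geometries from B3LYP-D3(BJ)/def2-SVP in the gas phase, and a barrier is counted from the reactant at its lowest located minimum. For the saddle point the calculation finds a 35.9 kcal/mol barrier in electronic energy above the reactant at its lowest located minimum at ωB97M-V/def2-TZVP//B3LYP-D3(BJ)/def2-SVP in the gas phase. On that height, the blind forecast of 33.5 kcal/mol for the barrier in electronic energy above the reactant at its lowest located minimum at ωB97M-V/def2-TZVP//B3LYP-D3(BJ)/def2-SVP in the gas phase was 2.4 kcal/mol too low. The two sides are separated by a 5.7 kcal/mol reaction energy in electronic energy between the separate, relaxed molecules of the two sides at ωB97M-V/def2-TZVP//B3LYP-D3(BJ)/def2-SVP in the gas phase. The blind forecast of -2.0 kcal/mol for the reaction energy in electronic energy between the separate, relaxed molecules of the two sides at ωB97M-V/def2-TZVP//B3LYP-D3(BJ)/def2-SVP in the gas phase was 7.7 kcal/mol too low.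

What does the kind of energy do to the number? Zero-point energy is the vibrational energy that a molecule keeps even in its lowest vibrational state. With it included, the same saddle point has a 34.8 kcal/mol barrier in electronic energy with zero-point energy above the reactant at its lowest located minimum at ωB97M-V/def2-TZVP//B3LYP-D3(BJ)/def2-SVP in the gas phase. The thermal terms then lead to a 34.2 kcal/mol barrier in enthalpy above the reactant at its lowest located minimum at ωB97M-V/def2-TZVP//B3LYP-D3(BJ)/def2-SVP in the gas phase. In free energy the result is a 36.6 kcal/mol barrier in free energy (harmonic, 1 atm) above the reactant at its lowest located minimum at ωB97M-V/def2-TZVP//B3LYP-D3(BJ)/def2-SVP in the gas phase. With the other treatment of the low modes it is a 35.8 kcal/mol barrier in free energy (low modes after Grimme, 1 atm) above the reactant at its lowest located minimum at ωB97M-V/def2-TZVP//B3LYP-D3(BJ)/def2-SVP in the gas phase. At the other standard state one finds a 36.6 kcal/mol barrier in free energy (harmonic, 1 M) above the reactant at its lowest located minimum at ωB97M-V/def2-TZVP//B3LYP-D3(BJ)/def2-SVP in the gas phase.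

What do other levels give on the same geometries? Side by side, the barrier in electronic energy above the reactant at its lowest located minimum in the gas phase, always with the saddle point and the minima on both sides as optimised at B3LYP-D3(BJ)/def2-SVP, comes to 28.7 kcal/mol at B3LYP-D3(BJ)/def2-SVP, 31.9 kcal/mol at B3LYP/6-31G(d), 27.7 kcal/mol at B3LYP-D3(BJ)/def2-TZVP, 32.2 kcal/mol at PBE0-D3(BJ)/def2-SVP and 35.9 kcal/mol at ωB97M-V/def2-TZVP. Against the geometry's own level, going from B3LYP-D3(BJ)/def2-SVP to B3LYP/6-31G(d)//B3LYP-D3(BJ)/def2-SVP, in electronic energy in the gas phase, raises the barrier, counted from the reactant at its lowest located minimum, by 3.2 kcal/mol. With the bigger basis set, going from B3LYP-D3(BJ)/def2-SVP to B3LYP-D3(BJ)/def2-TZVP//B3LYP-D3(BJ)/def2-SVP, in electronic energy in the gas phase, moves the barrier, counted from the reactant at its lowest located minimum, by 1.0 kcal/mol, which counts as about the same. For the other functional, going from B3LYP-D3(BJ)/def2-SVP to PBE0-D3(BJ)/def2-SVP//B3LYP-D3(BJ)/def2-SVP, in electronic energy in the gas phase, raises the barrier, counted from the reactant at its lowest located minimum, by 3.5 kcal/mol.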